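Notes to self on this step. The bonds change inside a ring of six atoms, all but the moving hydrogen labelled in the reaction as drawn: `CS[C:6](=[S:5])[O:2][C@@H:3](C(C)(C)C)[CH2:7][N+](=O)[O-]>>CS[C:6]([SH:5])=[O:2].CC(C)(C)/[CH:3]=[CH:7]\[N+](=O)[O-]`. The step drawn here, read from left to right, is a Chugaev elimination.

The left side is one molecule, `CS[C:6](=[S:5])[O:2][C@H:3]([CH2:7][N+](=O)[O-])C(C)(C)C`, a dithiocarbonate ester. C6 carries a methylthio group, a double bond to S5 and a single bond to O2, and O2 links it to C3. C3 bears the tert-butyl group and is a stereocentre as drawn. C7 is its neighbour, the carbon that bears the nitro group, and H7 is one of the two hydrogens on C7.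

The right side is two molecules. `CS[C:6](=[O:2])[SH:5]` is a small thiol-bearing carbonyl compound that holds C6, O2 and S5. `CC(C)(C)/[CH:3]=[CH:7]\[N+](=O)[O-]` is a nitroalkene built on C3 and C7, with the tert-butyl and nitro groups cis across its double bond, and it has no stereocentre.

New on the product side is H7-S5, the thiol bond. Gone are H7-C7, the bond from the nitro-bearing carbon to its hydrogen, and C3-O2, the bond that tied the ester oxygen to the tert-butyl-bearing carbon. C7-C3 rises to a double bond. O2-C6 rises to a double bond as well, and C6-S5 drops to a single bond.

The class is one in which one molecule becomes two; geometries, harmonic frequencies and energies are all computed at B3LYP-D3(BJ)/def2-SVP in the gas phase; each reaction energy is the difference between the separate, relaxed molecules of the two sides: what the product side has, less what the reactant side has. This step has an electronic reaction energy of 19.9 kcal/mol; with zero-point energy it stands at 14.7 kcal/mol: a correction of -5.2 kcal/mol. Zero-point energy is what vibrations hold even at absolute zero; two molecules made from one have fewer vibrations together than the one had. For the 8,144 computed steps of whatever class in which one molecule becomes two, the largest with 24 non-hydrogen atoms, the correction has a median of -3.8 kcal/mol, and four in five lie between -5.0 kcal/mol and -2.4 kcal/mol; where no class is known, take 3.8 kcal/mol off the electronic reaction energy and keep a margin of 1.4 kcal/mol. In this class by itself 152 steps are counted: a median correction of -5.0 kcal/mol, with four in five from -5.5 kcal/mol to -4.5 kcal/mol; the step told here stands inside that range. The class's rule gives a further step's reaction energy with zero-point energy as its electronic reaction energy less 5.0 kcal/mol, give or take 0.5 kcal/mol, as far as that range reaches from the median; a margin here is on the correction alone, not on the reaction energy's own accuracy. Here the rule by the count of molecules yields 16.1 kcal/mol and the calculation 14.7 kcal/mol: a gap of 1.4 kcal/mol, inside that rule's margin of 1.4 kcal/mol. By the class's median, 19.9 kcal/mol less 5.0 kcal/mol, the estimate for this step is 14.9 kcal/mol: a gap of 0.2 kcal/mol to the computed 14.7 kcal/mol, inside the class's margin of 0.5 kcal/mol; on this step the class's rule is the closer of the two.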